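`CCOC(=O)c1ccc(-[c:2]2[n:9][s:5][c:7](=O)[o:6]2)cc1>>CCOC(=O)c1ccc([C:2]#[N+:9][S-:5])cc1.O=[C:7]=[O:6]`

`O=[c:7]1[o:6][c:2](-c2ccc(Oc3ccccc3)cc2)[n:9][s:5]1>>O=[C:7]=[O:6].c1ccc(Oc2ccc([C:2]#[N+:9][S-:5])cc2)cc1`

As drawn, from left to right, either reaction is a loss of carbon dioxide from a 1,3,4-oxathiazol-2-one to a nitrile sulfide.

Both reactions start from the same five-membered ring, and the ethoxycarbonyl member and the phenoxy member share every reacting atom. The ring runs C2, N9, S5, C7, O6 and back to C2. C7 stands between S5 and O6 and carries an exocyclic carbonyl oxygen; C2 stands between O6 and N9 and carries a benzene ring. Two ring bonds break in each reaction, C2-O6 and S5-C7, and no two atoms that start apart become bonded. The ring thereby opens into two fragments. C7-O6 rises to a double bond, and with the exocyclic oxygen on C7 it makes up carbon dioxide, one product of each reaction. C2, N9 and S5 stay linked as a chain on the benzene ring, and C2-N9 is drawn as a triple bond in the other product, a nitrile sulfide with a formal positive charge on N9 and a formal negative charge on S5. The benzene ring is para-disubstituted in each molecule, and the one change lies at the carbon opposite the one bonded to C2. In the ethoxycarbonyl member that carbon bears an ethyl ester group, bonded through its carbonyl carbon. In the phenoxy member it bears an ether oxygen that carries a second phenyl ring. This group stands on no atom that gains or loses a bond and on no atom next to one; it is further off, with the benzene ring between it and C2.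

Which barrier is the lower is said only for gaps over 1.0 kcal/mol; the barriers are told in electronic energy, all of them at B3LYP-D3(BJ)/def2-SVP; the two barriers have one kind of zero: the reactant at its lowest located minimum; the geometries come from the gas phase for both media. The barriers in the gas phase are 34.2 kcal/mol for the ethoxycarbonyl member and 33.4 kcal/mol for the phenoxy member; the gap, 0.8 kcal/mol, is too close to call. The ethoxycarbonyl member's barrier stands at 33.4 kcal/mol and the phenoxy member's at 31.7 kcal/mol in a conductor-like polarizable continuum model of acetonitrile; the phenoxy member's is the lower by 1.7 kcal/mol. With the change of medium the ethoxycarbonyl member's barrier moves by -0.8 kcal/mol and the phenoxy member's by -1.7 kcal/mol; taken as the phenoxy member's barrier less the ethoxycarbonyl member's, the gap is -0.8 kcal/mol in the gas phase and -1.7 kcal/mol in the conductor-like model of acetonitrile, a move of 0.9 kcal/mol. Among 189 counted pairs that 157 reactions of the class form, 1.1 kcal/mol is the median size of a barrier's move and 0.5 kcal/mol that of a gap's; eight of ten gaps move by 1.3 kcal/mol or less; of the 73 pairs whose gap is called in the gas phase, the order is kept in the conductor-like model of acetonitrile by 51, turned round by none and too close to call for 22; this pair is one of those counted. When a further pair of the class is taken up, take the gap in the gas phase as the estimate of the gap in the conductor-like model of acetonitrile, usually to within 1.3 kcal/mol; a single barrier is another matter: its median move, 1.1 kcal/mol, is at least twice the gap's, 0.5 kcal/mol; how true the continuum model is lies outside these numbers. This pair's own move of the gap, 0.9 kcal/mol, lies within the 1.3 kcal/mol of eight in ten; the order of the two is too close to call in the gas phase and called in the conductor-like model of acetonitrile, with the phenoxy member the lower.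

How often such an estimate holds was counted on some computed cases of the class; for further cases it may hold less often.

On the same geometries the more reliable ωB97M-V/def2-TZVP gives gas-phase barriers of 42.2 kcal/mol for the ethoxycarbonyl member and 40.4 kcal/mol for the phenoxy member. By those values the phenoxy member has the lower barrier.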